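`CO[C:8]1=[CH:4][CH:2]=[CH:9]C1.FC(F)[CH:3]=[O:6]`

Let us start with the bonds, and with the atoms that carry them: C8 and C9 in `CO[C:8]1=[CH:4][CH:2]=[CH:9]C1`, C3 and O6 in `FC(F)[CH:3]=[O:6]`. Two new bonds have to form between these four atoms. Whichever way they pair up, C3-O6 drops to a single bond, C8-C4 and C2-C9 drop to single bonds, and C4-C2 rises to a double bond. We note what stands where: C8 carries the methoxy group, C3 carries the difluoromethyl group, and a ring methylene links C8 and C9 in the five-membered ring.

The fork is in the pairing. One pairing forms C8-C3 and C9-O6, and these are the ortho paths: `CO[C:8]1=[CH:4][CH:2]=[CH:9]C1.FC(F)[CH:3]=[O:6]>>CO[C@@:8]12C[C@@H:9]([CH:2]=[CH:4]1)[O:6][C@H:3]2C(F)F`. The other forms C9-C3 and C8-O6, and these are the meta paths: `CO[C:8]1=[CH:4][CH:2]=[CH:9]C1.FC(F)[CH:3]=[O:6]>>CO[C@:8]12C[C@H:9]([CH:2]=[CH:4]1)[C@H:3](C(F)F)[O:6]2`. Let us read the drawn products. In each of them the ring methylene bridges C8 and C9, C4 and C2 make a two-atom bridge, and C3 and O6 make the other two-atom bridge. In an ortho product C8 carries one oxygen, its methoxy oxygen, and O6 is bonded to C9. In a meta product C8 carries two oxygens, the methoxy oxygen and O6. Each pairing comes under two names, endo and exo, which gives us four paths and four products: endo ortho `CO[C@]12C=C[C@H](C1)O[C@H]2C(F)F`, endo meta `CO[C@@]12C=C[C@@H](C1)[C@H](C(F)F)O2`, exo meta `CO[C@@]12C=C[C@@H](C1)[C@@H](C(F)F)O2` and exo ortho `CO[C@@]12C=C[C@@H](C1)O[C@H]2C(F)F`. At every transition state the reacting atoms form a ring of six atoms.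

One note on our measure: the bond orders are of Wiberg's kind, in the IAO basis, at B3LYP-D3(BJ)/def2-SVP. Now the questions for the board. How far has each new bond come at each saddle point? How high does each barrier stand? Does the pairing matter, or the name endo or exo, or both? And what goes with the barrier?

We take the paths in turn, and the ortho pairing comes up now. The optimised structure shows C8-C3 at 1.97 Å and C9-O6 at 2.02 Å at the transition state of the endo ortho path. C8-C3 stands at 52% of its change in bond order, and C9-O6 stands at 40% of its change in bond order.

Now we move to the meta pairing, where the new carbon-carbon bond runs to C9 and the new carbon-oxygen bond runs to C8. Here the calculation finds C9-C3 at 1.92 Å and C8-O6 at 2.27 Å at the transition state of the endo meta path. C9-C3 stands at 53% of its change in bond order, and C8-O6 stands at 21% of its change in bond order. The same pairing under its other name has C9-C3 at 1.94 Å and C8-O6 at 2.28 Å at the transition state of the exo meta path. C9-C3 stands at 53% of its change in bond order, and C8-O6 stands at 21% of its change in bond order.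

Back on the ortho pairing, the remaining saddle point has C8-C3 at 2.02 Å and C9-O6 at 2.00 Å at the transition state of the exo ortho path. C8-C3 stands at 51% of its change in bond order, and C9-O6 stands at 42% of its change in bond order.

Now we can ask how high these saddle points stand. Unless something else is named, an energy here is an electronic energy at ωB97M-V/def2-TZVP on geometries from B3LYP-D3(BJ)/def2-SVP in the gas phase and a barrier is counted from the separated molecules. Across the four paths, in rising order of the barrier in electronic energy above the separated molecules at ωB97M-V/def2-TZVP//B3LYP-D3(BJ)/def2-SVP in the gas phase: the endo meta path, 6.1 kcal/mol; the exo meta path, 8.0 kcal/mol; the endo ortho path, 15.6 kcal/mol; the exo ortho path, 18.2 kcal/mol. Over these four we note a range of 12.1 kcal/mol between the lowest and the highest value of the barrier in electronic energy above the separated molecules at ωB97M-V/def2-TZVP//B3LYP-D3(BJ)/def2-SVP in the gas phase in the series. Between the two endo members, the barrier in electronic energy above the separated molecules at ωB97M-V/def2-TZVP//B3LYP-D3(BJ)/def2-SVP in the gas phase of the endo meta path lies 9.5 kcal/mol below that of the endo ortho path. On the meta pairing, the barrier in electronic energy above the separated molecules at ωB97M-V/def2-TZVP//B3LYP-D3(BJ)/def2-SVP in the gas phase of the exo meta path lies 1.9 kcal/mol above that of the endo meta path. The endo meta path is favoured over the exo meta path, of the paths computed.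

Next we take the transition states themselves, one question at a time. Which of the two new bonds has come further on the meta pairing? C9-C3 is further along than C8-O6 at the transition state of the endo meta path, and at the transition state of the exo meta path, C9-C3 is further along than C8-O6. Where along the path does each saddle point stand? The transition state of the endo meta path is early, and the transition state of the exo meta path is early. On the ortho pairing, the transition state of the endo ortho path is central, and the transition state of the exo ortho path is central.

That leaves the drawn products and their energies. In rising order of the reaction energy in electronic energy between the separate, relaxed molecules of the two sides at ωB97M-V/def2-TZVP//B3LYP-D3(BJ)/def2-SVP in the gas phase: the endo meta path, -21.2 kcal/mol, and the exo meta path, -20.9 kcal/mol, about the same; the exo ortho path, -13.8 kcal/mol, and the endo ortho path, -13.7 kcal/mol, about the same. Does the reaction energy go along with the barrier here?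

Among the four paths, in every pair that differs in both, the lower barrier in electronic energy above the separated molecules at ωB97M-V/def2-TZVP//B3LYP-D3(BJ)/def2-SVP in the gas phase goes with the lower reaction energy between the separate, relaxed molecules of the two sides; in two further pairs the barrier differs though the reaction energy does not.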